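Notes to self on the ring closure `CC1(N)NC(=O)[N:9](C)[CH:1]=[CH:2]1>>C[C@]1(N)NC(=O)[N@+:9]2(C)[CH-:1][C@H:2]12`. Start with what the drawing shows. The reactant `C[N:9]1[CH:1]=[CH:2]C(C)(N)NC1=O` is a six-membered ring. N9 carries a methyl group and sits between the carbonyl carbon and C1. C1 is a ring carbon with one hydrogen, drawn with a double bond to C2. C2 also carries one hydrogen, and its other ring neighbour is the carbon that holds a methyl group and an amino group. In the product `C[C@]1(N)NC(=O)[N@+:9]2(C)[CH-:1][C@H:2]12` the new bond N9-C2 forms, so N9, C1 and C2 make a three-membered ring fused onto a five-membered one. N9 is then drawn with a formal positive charge, and C1 is drawn with a formal negative charge. C1-C2 drops to a single bond.

What would one say from the structures alone? The forecaster reasoned that the lone pair on N9 is shared with the carbonyl group and with the double bond, so that N9 should be a weak nucleophile. It argued that the negative charge on C1 would have only the neighbouring cationic nitrogen to support it. The forecaster expected the small fused ring and the pyramidal shape forced on the carbons and on nitrogen to add to the cost. From this the forecaster concluded that the barrier should be very large. The forecaster judged the product to lie much above the reactant, and it reasoned that the transition state would therefore be late. With a single new bond and no plateau in view, the path was expected to run as one continuous stage.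

Now the calculation, walked from the reactant end. Conventions for these notes: the level is B3LYP-D3(BJ)/def2-SVP in the gas phase and the energies are given in electronic energy, unless something else is named; a barrier is counted from the minimum at the reactant end of the path. Also, bond orders are Wiberg bond orders in the IAO basis.

The thing to watch in the molecule is the distance between N9 and C2 across the corner at C1. Near the start, 4% into the stretch of the path in which the bonds change, the electronic energy at B3LYP-D3(BJ)/def2-SVP in the gas phase stands at 81.6 kcal/mol above the minimum at the reactant end of the path; N9-C2 is 2.00 Å long (bond order 0.16).

Where does the top of the path lie? In the calculation, the transition state comes at 41% of the stretch of the path in which the bonds change. At that top the path shows a barrier of 92.1 kcal/mol in electronic energy above the minimum at the reactant end of the path at B3LYP-D3(BJ)/def2-SVP in the gas phase. The single point on the same geometry yields a barrier of 88.7 kcal/mol in electronic energy above the minimum at the reactant end of the path at ωB97M-V/def2-TZVP//B3LYP-D3(BJ)/def2-SVP in the gas phase. Concerning the height, the blind forecast of 60.0 kcal/mol for the barrier in electronic energy above the minimum at the reactant end of the path at B3LYP-D3(BJ)/def2-SVP in the gas phase was 32.1 kcal/mol too low. As to the place of the saddle point, the blind forecast that the transition state would be late does not hold: judged by how far the bond changes have come, the transition state is central.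

Next, look at the same N9-C2 contact on the product side of the top. There, 73% into the stretch of the path in which the bonds change, the electronic energy at B3LYP-D3(BJ)/def2-SVP in the gas phase stands at 86.0 kcal/mol above the minimum at the reactant end of the path; N9-C2 is 1.67 Å long (bond order 0.75).

What remains is how the bond changes are spread along the path. The blind forecast that the path would run in one stage holds: along the path the bonds change in one stage.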